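`[CH2:1]=[S+:8][O-:3].FC(F)(F)[C:9]#[CH:4]>>FC(F)(F)[C:9]1=[CH:4][CH2:1][S:8][O:3]1`

`[CH2:1]=[S+:8][O-:3].c1ccc([C:9]#[CH:4])nc1>>c1ccc([C:9]2=[CH:4][CH2:1][S:8][O:3]2)nc1`

The pair shown is made of two reactions of a single class: from left to right as drawn, a 1,3-dipolar cycloaddition of a sulfine (a thiocarbonyl oxide) to an alkyne each time.

One group separates the two reactions: the trifluoromethyl member has a trifluoromethyl group on C9 where the 2-pyridyl member has a 2-pyridyl group, joined through the ring carbon beside the ring nitrogen. On the left-hand side of each reaction stand two molecules: the same sulfine, with its methylene carbon C1 double-bonded to S8 and with O3 on S8, and a terminal alkyne, with hydrogen on C4 and the changed group on C9. On the right-hand side stands one molecule, a five-membered ring of C9, C4, C1, S8 and O3. Two bonds are new in it: C1-C4 forms and O3-C9 forms. No link between two atoms is gone from the drawing. C1-S8 drops to a single bond. C4-C9, triple on the left-hand side, is a double bond in the ring. The formal charges on S8 and O3 are absent on the right-hand side. The changed group stands directly on C9, an atom whose bonds change: on an alkyne carbon on the left-hand side, on a ring carbon on the right-hand side. The fluorines of the trifluoromethyl member and the ring nitrogen of the 2-pyridyl member lie further off.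

A reaction energy is, for both members, the difference between the separate, relaxed molecules of the two sides, left-hand side subtracted from right-hand side; lower means further towards the negative; at 1.0 kcal/mol or less apart, two reaction energies are too close to call; the structures of reactants and products were optimised once, in the gas phase, and both media use them; neither the kind of energy nor the level changes: each number is an electronic reaction energy at B3LYP-D3(BJ)/def2-SVP. The trifluoromethyl member's reaction energy in the gas phase amounts to -69.7 kcal/mol, the 2-pyridyl member's to -70.1 kcal/mol: too close to call, the difference being 0.4 kcal/mol. The reaction energies in a conductor-like polarizable continuum model of acetonitrile are -65.8 kcal/mol (the trifluoromethyl member) and -64.4 kcal/mol (the 2-pyridyl member); the two differ by 1.4 kcal/mol, with the trifluoromethyl member the lower. The 2-pyridyl member's reaction energy less the trifluoromethyl member's equals the energy of an exchange on paper, in which the 2-pyridyl member's reaction runs forwards and the trifluoromethyl member's backwards. The shifts from the gas phase to the conductor-like model of acetonitrile are +3.9 kcal/mol (the trifluoromethyl member) and +5.7 kcal/mol (the 2-pyridyl member): the difference goes from -0.4 kcal/mol to +1.4 kcal/mol, a change of 1.8 kcal/mol. Within the class (566 counted pairs from 461 reactions), one reaction energy shifts by 4.7 kcal/mol and a pair's difference by 0.5 kcal/mol (median sizes); in eight pairs out of ten the difference changes by 1.0 kcal/mol at most; for the 435 pairs that can be ranked in the gas phase, the ranking in the conductor-like model of acetonitrile is the same in 411, reversed in 1 and too close to call in 23; this pair was itself counted. If the pair is a new one of this class, estimate the difference in the conductor-like model of acetonitrile by the one in the gas phase; eight times out of ten the two lie within 1.0 kcal/mol; the lower member stays the lower in 411 of 435 pairs that can be ranked; for a single reaction energy the median shift is 4.7 kcal/mol, two times the difference's 0.5 kcal/mol or more; whether the continuum model is right in itself, these counts do not say. In this pair the difference changes by 1.8 kcal/mol, outside the rule's 1.0 kcal/mol; no ranking can be given in the gas phase; in the conductor-like model of acetonitrile the trifluoromethyl member is the lower.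

How often such an estimate holds was counted on some computed cases of the class; for further cases it may hold less often.

Oxidised sulfur needs a larger basis than def2-SVP. The gas-phase reaction energies are better taken from ωB97M-V/def2-TZVP, which on the same geometries gives -56.5 kcal/mol for the trifluoromethyl member and -56.3 kcal/mol for the 2-pyridyl member.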